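In `CC(C)Oc1ccc([CH2:9][c:3]2[n:1][o:6][c:5](=O)[o:4]2)cc1>>CC(C)Oc1ccc([CH2:9][N:1]=[C:3]=[O:4])cc1.O=[C:5]=[O:6]`, the left side carries a methylene carbon, C9, that joins a benzene ring bearing a para isopropoxy group to C3 of a five-membered ring. As drawn, from left to right, this step is a loss of carbon dioxide from a dioxazolone to an isocyanate (the Lossen type). That ring runs from C3 through N1, O6, C5 and O4 and back to C3. It holds three heteroatoms and two carbons. C3 bears the methylene carbon as its one substituent outside the ring, and N1 bears none. C5 bears an exocyclic carbonyl oxygen and is bonded to both ring oxygens, O6 and O4. N1 is bonded to O6, a nitrogen-oxygen link within the ring. The right side holds two molecules, the isocyanate `CC(C)Oc1ccc([CH2:9][N:1]=[C:3]=[O:4])cc1` and carbon dioxide `O=[C:5]=[O:6]`. In the isocyanate, C9 is bonded to N1, and the chain runs on through C3 to O4. Carbon dioxide is built from C5, O6 and the exocyclic carbonyl oxygen. One bond is new on the right side: C9-N1, between the methylene carbon and nitrogen. Three bonds are gone: C9-C3, which held the methylene carbon on the ring; N1-O6, within the ring; and C5-O4, also within the ring. C3-O4 rises to a double bond in the isocyanate. O6-C5 rises to a double bond in carbon dioxide. All species are neutral as drawn, with no formal charge on any atom. The two reaction energies told here are taken between the separate, relaxed molecules of the two sides, as the product side's energy less the reactant side's; geometries, harmonic frequencies and energies are all computed at B3LYP-D3(BJ)/def2-SVP in the gas phase; throughout this class one molecule becomes two; each species counts as an ideal gas at 1 atm, 298.15 K. This step's reaction energy is -38.3 kcal/mol in electronic energy and -53.0 kcal/mol in free energy: a correction of -14.7 kcal/mol. -13.5 kcal/mol is the entropy term by itself: splitting one molecule into two trades vibration for translation and rotation; the remaining -1.2 kcal/mol of the correction comes from zero-point energy and thermal enthalpy. Class aside, over 8,144 computed steps in which one molecule becomes two, none larger than 24 non-hydrogen atoms, the median correction is -15.1 kcal/mol, four in five from -17.1 kcal/mol to -13.3 kcal/mol; without a class to go by, the estimate is the electronic reaction energy less 15.1 kcal/mol, give or take 2.0 kcal/mol. That margin comes from the steps counted, most of which lose a small molecule, and does not hold for every class: many steps that split a molecule take off about 18 kcal/mol. -14.1 kcal/mol is the median correction of 256 counted steps of this one class; four in five of them lie from -14.6 kcal/mol to -13.7 kcal/mol; this step lies under that range. The reaction energy in free energy of a further step of this class is estimated by its electronic reaction energy less 14.1 kcal/mol, the margin being 0.5 kcal/mol (how far that range reaches from its median); the two margins come from how far the corrections scatter; the error of the level itself is in neither. This step by the coarser rule: -53.4 kcal/mol, against -53.0 kcal/mol from the calculation, a gap of 0.4 kcal/mol, inside that rule's margin of 2.0 kcal/mol. The class's rule yields -38.3 kcal/mol less 14.1 kcal/mol, that is -52.4 kcal/mol, and leaves 0.6 kcal/mol to the computed -53.0 kcal/mol: outside the class's margin of 0.5 kcal/mol; the nearer estimate is the coarser one.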